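Before any energy is trusted, what does the drawing alone settle? In `COC(=O)[C:8](S(C)(=O)=O)=[N+:1]=[N-:6]`, C8 carries the ester group and the methylsulfonyl group, and it is bound to N1, which is bound to the terminal N6. In `Cl[C:7]#[CH:9]`, chlorine sits on C7 and hydrogen on C9. The two ends of the triple bond therefore differ, and one question follows from the structures: which of them meets C8, and which meets N6?

Two pairings are open. The substituted carbon at carbon path is drawn as `COC(=O)[C:8](S(C)(=O)=O)=[N+:1]=[N-:6].Cl[C:7]#[CH:9]>>COC(=O)[C@:8]1(S(C)(=O)=O)[N:1]=[N:6][CH:9]=[C:7]1Cl`. Here C8-C7 forms and N6-C9 forms, and chlorine ends up on the ring carbon next to C8. The substituted carbon at nitrogen path is drawn as `COC(=O)[C:8](S(C)(=O)=O)=[N+:1]=[N-:6].Cl[C:7]#[CH:9]>>COC(=O)[C@:8]1(S(C)(=O)=O)[N:1]=[N:6][C:7](Cl)=[CH:9]1`. Here C8-C9 forms and N6-C7 forms, and chlorine ends up on the ring carbon next to N6. Each product holds a five-membered ring made of C8, N1, N6, C7 and C9. In both drawings, C8-N1 drops to a single bond, and the triple bond between C7 and C9 becomes the ring double bond. C8 keeps its ester group and its methylsulfonyl group on either path.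

The drawing says nothing about which pairing has the lower barrier, so what could be argued from the structures alone? The forecaster mistakenly reasoned that the two groups on C8 would make C8 the electrophilic end of the dipole, though in a diazo compound that end is the terminal nitrogen, N6. It reasoned that chlorine would build up the coefficient of the filled alkyne orbital on C9. From its premise about C8, the forecaster argued that a large coefficient on C8 should pair with the large coefficient on C9. It expected repulsion between the chlorine on C7 and the groups on C8, whereas N6 should accept C7 without penalty. The forecaster expected that the path joining C8 to C9 would have the lower barrier.

Energies are given in electronic energy at ωB97M-V/def2-TZVP//B3LYP-D3(BJ)/def2-SVP in the gas phase and a barrier is counted from the separated molecules, unless something else is named. As to the two barriers, the blind forecast that the substituted carbon at nitrogen path would have the lower barrier does not hold: the barrier in electronic energy above the separated molecules at ωB97M-V/def2-TZVP//B3LYP-D3(BJ)/def2-SVP in the gas phase on the substituted carbon at carbon path, 23.0 kcal/mol, and that on the substituted carbon at nitrogen path, 22.0 kcal/mol, are about the same.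

How much separates them? The barrier in electronic energy above the separated molecules at ωB97M-V/def2-TZVP//B3LYP-D3(BJ)/def2-SVP in the gas phase of the substituted carbon at nitrogen path and that of the substituted carbon at carbon path lie 0.9 kcal/mol apart, which counts as about the same. The substituted carbon at nitrogen path and the substituted carbon at carbon path lie too close to name a winner.

A sceptic then asks whether the two saddle points at least differ in their structure. In each, the reacting atoms form a ring of five atoms, and the carbonyl group on C8 is s-trans. A measure of bonding is needed next: by bond order is meant the Wiberg bond order in the IAO basis, by charge the IAO charge, at B3LYP-D3(BJ)/def2-SVP. C8-C7 stands at 28% of its change in bond order at the transition state of the substituted carbon at carbon path, and N6-C9 stands at 27% of its change in bond order. C8-C7 and N6-C9 are about equally far along at the transition state of the substituted carbon at carbon path. For the rival pairing, C8-C9 stands at 30% of its change in bond order at the transition state of the substituted carbon at nitrogen path, and N6-C7 stands at 24% of its change in bond order. How far along the whole path do these saddle points lie? The transition state is early in both paths.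

Do the atoms of the diazo unit tell the paths apart? The two paths are about the same in the charge on C8 and the charge on N6, all at the transition state. That leaves the two carbons of the former triple bond, where chlorine marks one from the other. The saddle point joining C8 to C7 shows -0.13 e on C7 at the transition state of the substituted carbon at carbon path and -0.23 e on C9. The saddle point joining C8 to C9 shows -0.12 e on C7 at the transition state of the substituted carbon at nitrogen path and -0.25 e on C9.

What of the far end of each path, the two ring products? The reaction energy in electronic energy between the separate, relaxed molecules of the two sides at ωB97M-V/def2-TZVP//B3LYP-D3(BJ)/def2-SVP in the gas phase on the substituted carbon at nitrogen path, -52.0 kcal/mol, is lower than that on the substituted carbon at carbon path, -50.0 kcal/mol.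

One check remains for a doubter, a second pair of barriers from the method that supplied the geometries: the barrier in electronic energy above the separated molecules at B3LYP-D3(BJ)/def2-SVP in the gas phase on the substituted carbon at carbon path, 16.3 kcal/mol, and that on the substituted carbon at nitrogen path, 16.7 kcal/mol, are about the same.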